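`FC(F)(F)/[CH:7]=[CH:3]/[CH:8]=[CH2:1].O=C[CH:6]=[CH2:9]`

Both dienes carry their varied group on C7, a terminal diene carbon: the trifluoromethyl group in `[CH2:1]=[CH:8]/[CH:3]=[CH:7]/C(F)(F)F` and the methoxymethyl group in `[CH2:1]=[CH:8]/[CH:3]=[CH:7]/COC`. The partner in both reactions is `[CH2:9]=[CH:6]C=O`, whose C6 bears the aldehyde group and whose C9 is a methylene end. The other end of the diene, C1, is a methylene end as well. Two bonds form, C1-C9 and C7-C6, and a six-membered ring closes. C8-C3 rises to a double bond, while C1-C8, C3-C7 and C9-C6 drop to single bonds. The varied group stands on an atom that gains a bond.

From the structures one would expect the aldehyde group to make the diene the electron donor in this pairing. The forecaster reasoned that the methoxymethyl group would donate mildly and could rotate away from the forming bond. The trifluoromethyl group should instead pull density out of the very terminus that would have to donate, and it should also stand rigidly where the new bond forms. Both effects should point the same way. The forecaster concluded that the methoxymethyl member would have the lower barrier and that a gap would separate the two members.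

Barriers are counted from the separated molecules; unless something else is named they are given in electronic energy, in the gas phase, at ωB97M-V/def2-TZVP//B3LYP-D3(BJ)/def2-SVP. The blind forecast that the methoxymethyl member would have the lower barrier holds: the barrier in electronic energy above the separated molecules at ωB97M-V/def2-TZVP//B3LYP-D3(BJ)/def2-SVP in the gas phase for the methoxymethyl member, 15.0 kcal/mol, is lower than that for the trifluoromethyl member, 16.3 kcal/mol. As for the size of the separation, the blind forecast of 3.0 kcal/mol for the gap by which the methoxymethyl member would lie below the other, both barriers taken in electronic energy above the separated molecules at ωB97M-V/def2-TZVP//B3LYP-D3(BJ)/def2-SVP in the gas phase, came out 1.7 kcal/mol too large, which counts as a hit. The barrier in electronic energy above the separated molecules at ωB97M-V/def2-TZVP//B3LYP-D3(BJ)/def2-SVP in the gas phase of the methoxymethyl member lies 1.3 kcal/mol below that of the trifluoromethyl member.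

By bond order is meant the Wiberg bond order in the IAO basis, by charge the IAO charge, at B3LYP-D3(BJ)/def2-SVP. The varied group stands on C7. The bond to ask about next is C7-C6, with C1-C9 as its counterpart at the other end of the diene. In the computed geometries, C7-C6 at the transition state of the trifluoromethyl member, 2.52 Å, is longer than C1-C9, 2.07 Å, and C7-C6 at the transition state of the methoxymethyl member, 2.52 Å, is longer than C1-C9, 2.08 Å. The two members are about the same in the C1-C9 distance, the C7-C6 distance, the charge on C1, the charge on C9 and the charge on C6, all at the transition state. Each member's own bonds can then be set against each other: at the transition state of the trifluoromethyl member, C7-C6 is less advanced than C1-C9, and at the transition state of the methoxymethyl member, C1-C9 is further along than C7-C6. On the place of the saddle point along the path, the transition state is early in both members. The remaining charge sits on C7 itself, where the group is attached: the charge on C7 at the transition state of the trifluoromethyl member, -0.19 e, is more negative than that at the transition state of the methoxymethyl member, -0.10 e. By this measure, the forecaster's expectation that the trifluoromethyl group would pull density out of this terminus does not hold. The step ends at the products `O=C[C@H]1CCC=C[C@H]1C(F)(F)F` and `COC[C@@H]1C=CCC[C@@H]1C=O`, and the reaction energy in electronic energy between the separate, relaxed molecules of the two sides at ωB97M-V/def2-TZVP//B3LYP-D3(BJ)/def2-SVP in the gas phase for the trifluoromethyl member, -44.2 kcal/mol, and that for the methoxymethyl member, -43.9 kcal/mol, are about the same. A final look goes back to the barriers: the barrier in electronic energy above the separated molecules at B3LYP-D3(BJ)/def2-SVP in the gas phase for the trifluoromethyl member, 8.5 kcal/mol, and that for the methoxymethyl member, 7.7 kcal/mol, are about the same.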